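On seeing `C[N:9](O)[CH:7](C)C.N[CH:1]=[O:8]>>C[N:9](O)[C@@H:1](N)[O:8][CH:7](C)C`, the forecaster pictured one rearrangement passing through a ring of four atoms. Partner A is `N[CH:1]=[O:8]`, which bears C1 and O8, and partner B is `C[CH:7](C)[N:9](C)O`, which bears C7 and N9. In partner B, N9 carries a methyl group, a hydroxyl group and the isopropyl carbon C7. In partner A, C1 carries an amino group, a hydrogen and a double bond to O8. On the product side, C1 carries the amino group, N9 and O8, and C7 is bonded to O8. Two bonds form, N9-C1 and C7-O8. C7-N9 breaks, and C1-O8 drops to a single bond.

The forecaster reasoned that the lone pair of N9 would add to C1. It reasoned that the carbonyl pi bond would turn toward C7 to make the new link to O8, and that C7 would leave N9 in the same movement. The forecaster argued that a saturated carbon would have poor orbital overlap as it passed between two heteroatoms in so small a ring. It concluded that stretching the carbon-nitrogen bond in that ring should govern the barrier, and that the step should be intrinsically costly. The forecaster judged that the product would have a bond count similar to that of the reactants. It concluded that the transition state should therefore sit near the middle of the path. At that middle point the forecaster expected N9-C1 to be the more formed of the two new bonds. The bond C7-O8 should be longer and less formed, with the alkyl group still in transit.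

The calculation can now be taken up, beginning with the height of the barrier. For all that follows, the level is ωB97M-V/def2-TZVP//B3LYP-D3(BJ)/def2-SVP in the gas phase and the energies are given in electronic energy, unless something else is named; a barrier is counted from the separated molecules. Two figures describe the climb. The calculation opens with a 57.6 kcal/mol barrier in electronic energy above the separated molecules at B3LYP-D3(BJ)/def2-SVP in the gas phase. The second figure is a 65.2 kcal/mol barrier in electronic energy above the separated molecules at ωB97M-V/def2-TZVP//B3LYP-D3(BJ)/def2-SVP in the gas phase. The blind forecast of 50.0 kcal/mol for the barrier in electronic energy above the separated molecules at ωB97M-V/def2-TZVP//B3LYP-D3(BJ)/def2-SVP in the gas phase came out 15.2 kcal/mol too low.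

The next question is what each partner pays to reach the saddle point. The electronic distortion energy of partner A at B3LYP-D3(BJ)/def2-SVP in the gas phase, 39.7 kcal/mol, is smaller than that of partner B, 72.5 kcal/mol. Set against these distortions is an electronic interaction energy of -54.7 kcal/mol between the two distorted partners at the transition state at B3LYP-D3(BJ)/def2-SVP in the gas phase.

The geometry comes next, with the bond from N9 to C1 as the place to begin. The optimised structure shows an N9-C1 distance of 1.53 Å at the transition state, against an N9-C1 distance of 1.47 Å at the product end of the path. The blind forecast of 1.75 Å for N9-C1 at the transition state came out 0.22 Å too long. For C7-O8 the computed geometry has a C7-O8 distance of 2.22 Å, against a C7-O8 distance of 1.44 Å at the product end of the path. The blind forecast of 2.05 Å for C7-O8 at the transition state came out 0.17 Å too short. C7-N9, the bond that breaks, has a C7-N9 distance of 2.31 Å, against a C7-N9 distance of 1.48 Å at the reactant end of the path.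

The look of the transition state remains. Charges are IAO charges and bond orders are Wiberg bond orders in the IAO basis, at B3LYP-D3(BJ)/def2-SVP. The three bonds that form or break carry a bond order of 0.84 for N9-C1 at the transition state, a bond order of 0.33 for C7-O8 and a bond order of 0.32 for C7-N9. The carbonyl link C1-O8 carries a bond order of 1.21 for C1-O8. The path has a single stage. As for the sequence, along the path C7-O8 lags behind N9-C1, and along the path N9-C1 changes before C7-N9. Comparing the bonds at the saddle point, at the transition state, C7-O8 is less advanced than N9-C1, and at the transition state, C7-O8 is less advanced than C7-N9. The computed structure has a synchronicity of 0.78 at the transition state. Expressed as progress, N9-C1 stands at 87% of its change in bond order at the transition state, C7-O8 stands at 36% of its change in bond order, and C7-N9 stands at 67% of its change in bond order. The three forming and breaking bonds have made 63% of their change in bond order on average. The blind forecast that the transition state would be central does not hold: the transition state is late.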